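`C[C:1]([CH:4]=[CH2:9])=[CH2:8].c1csc([CH:3]=[O:6])c1>>C[C:1]1=[CH:4][CH2:9][O:6][C@H:3](c2cccs2)[CH2:8]1`

`F[C:1]([CH:4]=[CH2:9])=[CH2:8].c1csc([CH:3]=[O:6])c1>>F[C:1]1=[CH:4][CH2:9][O:6][C@@H:3](c2cccs2)[CH2:8]1`

The two reactions shown share their class: either one, taken from left to right as drawn, is a hetero-Diels-Alder reaction of a diene with a heterodienophile.

One group separates the two structures: the methyl member has a methyl group on C1, and the fluoro member has a fluorine atom there. On the left-hand side of each reaction stand two separate molecules, a diene and an aldehyde on a thiophene ring. The right-hand side is one molecule, with a ring of six atoms, C1, C4, C9, O6, C3 and C8, and the thiophene ring stands on C3. Two bonds are new on the right-hand side in both members: C8-C3 forms, joining one end of the diene to the aldehyde carbon, and C9-O6 forms, joining the other end of the diene to the aldehyde oxygen. No bond is gone outright. C8-C1 drops to a single bond, C4-C9 drops to a single bond and C3-O6 drops to a single bond, while C1-C4 rises to a double bond. The changed group stands on C1 on both sides, an atom whose bonds change, and C1 is bonded to C8, which carries the new bond to C3.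

The reaction energies compared are electronic ones, from the single level B3LYP-D3(BJ)/def2-SVP; both reaction energies are defined alike: the difference between the separate, relaxed molecules of the two sides, with the left-hand side subtracted; lower means further towards the negative; at 1.0 kcal/mol or less apart, two reaction energies are too close to call; in the solvent model no structure is relaxed again: reactants and products stand as optimised in the gas phase.

In the gas phase the reaction energy of the methyl member is -22.0 kcal/mol and that of the fluoro member -20.5 kcal/mol; the two differ by 1.5 kcal/mol, with the methyl member the lower.

Taken in a conductor-like polarizable continuum model of acetonitrile, the reaction energy is -19.3 kcal/mol in the methyl member's case and -18.2 kcal/mol in the fluoro member's: the methyl member is lower in reaction energy by 1.1 kcal/mol.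

The difference, the fluoro member's reaction energy less the methyl member's, is itself a reaction energy: that of a formal exchange, the fluoro member's reaction run forwards and the methyl member's run backwards.

From the gas phase to the conductor-like model of acetonitrile, +2.7 kcal/mol is the shift of the methyl member's reaction energy and +2.3 kcal/mol that of the fluoro member's; the difference between the two changes by 0.4 kcal/mol, from +1.5 kcal/mol to +1.1 kcal/mol.

For this class the count runs over 479 pairs, which draw on 470 reactions: signs aside, the median is 2.1 kcal/mol for a reaction energy's shift and 0.6 kcal/mol for a difference's change, and 1.3 kcal/mol bounds the change in eight pairs out of ten; a lower member is named in the gas phase in 337 pairs; in the conductor-like model of acetonitrile that member stays lower in 318, gives way in 1, and the call is too close in 18; that count includes this pair.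

In the case of one more pair from this class, carry the difference in the gas phase over unchanged; eight times out of ten the difference in the conductor-like model of acetonitrile lies within 1.3 kcal/mol of that; the ranking is kept in 318 of 337 ranked pairs; the 0.6 kcal/mol of a difference compares with 2.1 kcal/mol for a reaction energy on its own: at least double; whether the continuum model is right in itself, these counts do not say.

Carried over unchanged, this pair's difference would be off by 0.4 kcal/mol, within the 1.3 kcal/mol allowed; in the gas phase as in the conductor-like model of acetonitrile, the lower reaction energy belongs to the methyl member.

How often such an estimate holds was counted on some computed cases of the class; for further cases it may hold less often.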